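`O=[C:8]1[CH:2]=[C:4](C(F)(F)F)[C@@H:9]1Cl>>O=[C:8]=[CH:2]/[C:4](C(F)(F)F)=[CH:9]\Cl`

`CC(C)(C)[C@H:9]1[C:8](=O)[CH:2]=[C:4]1C(F)(F)F>>CC(C)(C)/[CH:9]=[C:4](/C(F)(F)F)[CH:2]=[C:8]=O`

As drawn, from left to right, either reaction is an electrocyclic ring opening of a cyclobutenone to a vinylketene.

The single change between the two structures is the group on C9: a chlorine atom in the chloro member, a tert-butyl group in the tert-butyl member. Each reactant is a cyclobutenone, a ring of four carbon atoms holding a ketone and one carbon-carbon double bond. Going round the ring, C8 is the carbonyl carbon, C2 bears a hydrogen and is double-bonded to C4, C4 carries a trifluoromethyl group, and C9 bears a hydrogen and the varied group and closes the ring back to C8. In both members the drawing has one bond broken and none formed: C8-C9 breaks and the ring opens. In the same step, C8-C2 rises to a double bond, C4-C9 rises to a double bond, and C2-C4 drops to a single bond. The varied group stands directly on a reacting atom, at one end of the bond that breaks; the trifluoromethyl group, common to both members, stands on the neighbouring C4. Each product is an open-chain vinylketene: C8 is double-bonded to oxygen and to C2, and the double bond C4-C9 carries the trifluoromethyl group on C4 and the chlorine atom or the tert-butyl group on C9.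

Every barrier below is an electronic energy at B3LYP-D3(BJ)/def2-SVP; both media use one set of geometries, optimised in the gas phase; at 1.0 kcal/mol or less a gap counts as too close to call; either member's barrier starts from the reactant at its lowest located minimum. In the gas phase the calculation gives 31.4 kcal/mol for the chloro member and 30.4 kcal/mol for the tert-butyl member, a gap of 1.0 kcal/mol: too close to call. For the chloro member the barrier in a conductor-like polarizable continuum model of toluene is 32.3 kcal/mol, for the tert-butyl member it is 30.9 kcal/mol; the tert-butyl member's is the lower by 1.4 kcal/mol. From the gas phase to the conductor-like model of toluene the chloro member's barrier moves by +0.9 kcal/mol and the tert-butyl member's by +0.5 kcal/mol: the gap (the tert-butyl member's barrier less the chloro member's) goes from -1.0 kcal/mol to -1.4 kcal/mol and so moves by 0.4 kcal/mol. Taking the counted pairs of the class together, 350 pairs of 307 reactions, a gap moves by 0.2 kcal/mol in the median where a barrier moves by 0.8 kcal/mol (sizes alone), and by 0.4 kcal/mol or less in eight pairs of ten; among the 237 pairs with a called gap in the gas phase the order is the same in the conductor-like model of toluene for 224, the other way round for none and too close to call for 13; the count takes in this pair too. For a further pair of this class, the estimate of the gap in the conductor-like model of toluene is the gap in the gas phase, to within 0.4 kcal/mol in eight cases of ten; the barriers themselves move at least twice as far: 0.8 kcal/mol in the median against 0.2 kcal/mol; these numbers leave aside how near the continuum model comes to the truth. This pair's gap moves by 0.4 kcal/mol, within the allowance of 0.4 kcal/mol; too close to call in the gas phase, the pair's order is called in the conductor-like model of toluene: the tert-butyl member has the lower barrier.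

How often such an estimate holds was counted on some computed cases of the class; for further cases it may hold less often.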